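Note to self, the reacting atoms and what sits on them, as drawn: `CC(=O)N(C)c1ccc(/[C:3](=[N:4]\C)[N:5]=[N+:8]=[N-:1])cc1>>CC(=O)N(C)c1ccc(-[c:3]2[n:4](C)[n:1][n:8][n:5]2)cc1`. C3 carries a benzene ring, and that ring carries, para to C3, an amide nitrogen with a methyl group and an acetyl group on it. N4 is double-bonded to C3 and carries a methyl group. N5 is the inner nitrogen of the azide group and the link from C3 to that group. N8 is the middle azide nitrogen, with a formal plus charge, and N1 is the end one, with a formal minus charge and nothing else attached. None of the five reacting atoms has a hydrogen on it. The step drawn here, read from left to right, is an azide-tetrazole ring closure.

Now the account of the bonds, left to right. One molecule goes in and one comes out, with the same atoms on both sides. N4-N1 forms, and it is the one bond that does: it joins the end of the azide chain to the methyl-bearing nitrogen. Nothing breaks as drawn. C3 is bonded to both N4 and N5, so the chain N4, C3, N5, N8, N1 closes on itself once N4-N1 exists. The product ring has five members, one carbon and four nitrogens, and it is a tetrazole. Going round it: C3, N4, N1, N8, N5, and back to C3.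

C3-N5 is a single bond on the left and gains double-bond character. N4-C3 is drawn double on the left and stands as a ring bond on the right. N5-N8 and N8-N1 are drawn double inside the azide group and also stand as ring bonds on the right. The formal charges on N8 and N1 are gone in the product as drawn.

In the product the methyl group is on N4 and the benzene ring is on C3, so the two substituted ring atoms are neighbours. The benzene ring and its amide substituent are the same on both sides, and none of their atoms is labelled. How far along has N4-N1 come at the saddle point?

A bond's progress is the share made of its change in Wiberg bond order from end to end of the path; the energies, electronic, in the gas phase, at B3LYP-D3(BJ)/def2-SVP, count from the minimum at the reactant end of the path. The step has a barrier of 12.8 kcal/mol and a reaction energy of -18.5 kcal/mol. The saddle point has N4-N1 at 2.20 Å (bond order 0.31). 23%: so far the forming bond has come at the saddle point; over 382 steps of the class, computed alike, the median is 36%, and the middle eight tenths run from 23% to 39%: this step lies at the lower edge of that span, within a point of its end. Cut in two at their median reaction energy, +0.9 kcal/mol, these steps part so: the half with the lower reaction energies has its saddle points at a median of 25%, the other half at 38%: in this class the bonds have come less far at the saddle points of the steps with the lower reaction energies; this step is of the half with the lower reaction energies. Three classes, computed alike and ordered by their median reaction energies, each with that median and, behind it, the median of how far the bonds have come at its saddle points: a diimide reduction of an alkyne, 67 steps: -89.5 kcal/mol, 15%; a six-electron ring closure of a dienylketene to a cyclohexa-2,4-dienone, 94 steps: -28.2 kcal/mol, 28%; this step's class, 382 steps: +0.9 kcal/mol, 36%. In this step's class the bonds have come within 13 points of the class's median in eight of ten or more of the steps: so much to allow for on a next step of the class; less far the lower that next step's reaction energy. At the more reliable ωB97M-V/def2-TZVP the median reaction energy for this step's class would be about -5 kcal/mol in place of +0.9 kcal/mol, so over half of the steps counted for it are downhill, not uphill.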